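On seeing `c1c(c(Br)cc2cc(sc21)C(C[C@@H](C(=O)[O-:8])C)=O)OC.[CH3:5][Br:4]>>[O:8](C(=O)[C@@H](C)CC(=O)c1cc2cc(c(cc2s1)OC)Br)[CH3:5].[Br-:4]`, the forecaster reasoned that the methyl carbon C5 should be an open target and that bromide should leave readily. The drawing shows a halide displacement at carbon by a carboxylate. Reading the drawing for myself: the substrate is a carboxylate whose chain runs through a carbon bearing a methyl group and then a methylene to a ketone. That ketone sits on the five-membered sulfur ring of a fused ring system, which also carries a methoxy group and a ring bromine. O8-C5 forms and C5-Br4 breaks, so the carboxylate of the substrate becomes a methyl ester and Br4 leaves as bromide.

Next, the barrier. The forecaster reasoned that a bare anion and a polar neutral molecule would attract strongly. The forecaster concluded that this should bring the electronic energy of the saddle point near or slightly beneath that of the separate molecules. It reasoned that the charge of the carboxylate would be shared over two oxygens and eased by the nearby ketone and the ring system, so the anion should be a moderate nucleophile. It assumed that joining two species into one would cost free energy. The forecaster concluded that the free energy barrier would be positive.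

For the geometry, the forecaster expected a clearly favourable step because a strong carbon-oxygen bond would form and bromide would carry the charge well. It inferred that the transition state should be somewhat early. C5-Br4 should be moderately stretched. The forecaster judged that O8-C5 should stay well beyond a normal single bond because the oxygen would have only begun to commit.

Now the calculation. Both geometries and energies were computed with a neural network potential, OrbMol v2. Energies are gas-phase free energy (low modes treated after Grimme, 1 atm and 298 K), measured from the isolated molecules, except where stated. How high is the step? It has a barrier that comes to 14.7 kcal/mol. The blind guess of 8.0 kcal/mol for the barrier lies 6.7 kcal/mol under the calculated value. As for the balance of the two sides, the computed figure is a -5.5 kcal/mol reaction energy between the separate, relaxed molecules of the two sides. The path began from a single starting conformer.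

GFN2-xTB supplied both the charges and the Wiberg bond orders. The saddle point has O8-C5-Br4 at 176° in the transition structure. On charge, the substrate has given up charge at the saddle point, and the bromomethane has taken up charge at the saddle point.

Take the breaking bond: the calculation shows a C5-Br4 distance of 1.97 Å in the path's first minimum. The saddle point carries a bond order of 0.58 for C5-Br4 in the transition structure, with a C5-Br4 length of 2.40 Å in the transition structure. The forecast of 2.30 Å for C5-Br4 is 0.10 Å shorter than the calculated value.

For the forming bond the optimised product has an O8-C5 separation of 1.44 Å at the product end. Here the saddle point carries a bond order of 0.32 for O8-C5 in the transition structure, with O8-C5 at 2.01 Å at the saddle. The forecast of 2.02 Å for O8-C5 is 0.01 Å longer than the calculated value. The potential mimics ωB97M-V with def2-TZVPD.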